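Let us put the step on the board: `Cc1ccsc1C(=CCCN(C)[C@H]1[C@H]2C=C[C@H](C2)[CH:2]1)c1sccc1C.N#C[CH:8]=[CH2:9]>>Cc1ccsc1C(=CCCN(C)[C@H]1[C@H]2C=C[C@H](C2)[C@@H:2]1[CH2:9][CH:8]C#N)c1sccc1C`. On the left, C2 is a ring carbon of the bicyclic framework, with one hydrogen and the unpaired electron. Its ring neighbours are a bridgehead carbon and the carbon that bears the amine nitrogen. That nitrogen carries a methyl group and a chain whose alkene carbon bears two methylthienyl groups. In the acrylonitrile, C9 is the methylene end of the alkene and C8 carries the cyano group. Across the arrow, C2-C9 forms, C9-C8 turns into a single bond, and the unpaired electron appears on C8. What happens here is an addition of a carbon radical to an alkene that carries an acceptor group.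

From the structures, the forecaster reasoned that the alkyl radical at C2 should be nucleophilic. The cyano group should lower the acceptor orbital of the alkene, and that polar match should favour the reaction. The forecaster judged the pyramidal radical centre in the bicycle to be more reactive. The addition should be clearly exothermic, so the transition state should be early, with a long forming bond. The forecaster reasoned that some dispersion contacts between the two partners would be lost at the saddle point. Soft intermolecular modes should stiffen as well, and that should cost free energy. The forecaster concluded that both costs would raise the barrier.

How long is the forming bond? The optimised transition state has a C2-C9 distance of 2.33 Å at the saddle. The forecast of 2.32 Å for C2-C9 came out 0.01 Å too short. We set the alkene bond side by side in three structures: C9-C8 measuring 1.33 Å at the reactant end of the path, C9-C8 measuring 1.35 Å at the saddle point and C9-C8 measuring 1.49 Å at the path's product end. The new bond appears in the product with C2-C9 measuring 1.52 Å at the path's product end.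

And how high is the climb? Before we talk energies, one convention: the zero is the partners' complex, with gas-phase free energy (low modes after Grimme, at 298 K and 1 atm). Both geometries and energies come from OrbMol v2 (a neural network potential). The calculation arrives at a barrier of 6.2 kcal/mol. The blind forecast of 8.0 kcal/mol for the barrier was 1.8 kcal/mol too high. The step closes with a reaction energy of -25.2 kcal/mol between the two end minima. One conformer and arrangement of the partners was followed, and a lower one may exist. The potential was built to copy ωB97M-V/def2-TZVPD.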